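The hydrogen member is drawn as `[CH:4]#[N+:1][S-:8].CS(=O)(=O)[C:9]#[N:2]>>CS(=O)(=O)[c:9]1[s:8][n:1][cH:4][n:2]1`, and the trifluoromethyl member as `FC(F)(F)[C:4]#[N+:1][S-:8].CS(=O)(=O)[C:9]#[N:2]>>CS(=O)(=O)[c:9]1[s:8][n:1][c:4](C(F)(F)F)[n:2]1`. Taken from left to right as drawn, each of the two reactions is a 1,3-dipolar cycloaddition of a nitrile sulfide to a cyano group.

The two structures differ at one place: C4 bears a hydrogen atom in the hydrogen member and a trifluoromethyl group in the trifluoromethyl member. The left-hand side of each reaction has two separate molecules. One is the nitrile sulfide, in which C4 is triple-bonded to N1 and N1 is bonded to S8, with a formal positive charge on N1 and a formal negative charge on S8. The other, the same in both members, has a methylsulfonyl group on C9, and C9 is triple-bonded to N2. The right-hand side of each reaction has one molecule with a five-membered ring. That ring runs through S8, N1, C4, N2 and C9 and closes back on S8. The right-hand side has two bonds that the left-hand side lacks: C4-N2 forms and S8-C9 forms, and these join the two molecules. The triple bonds C4-N1 and N2-C9 are gone, each atom pair being joined by a ring bond, and the formal charges on N1 and S8 are gone as well. The changed group stands directly on C4, an atom whose bonds change: on the nitrile carbon on the left-hand side, and on the ring carbon between N1 and N2 on the right-hand side.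

Structures are not part of the comparison: reactants and products are the gas-phase ones in both media; neither the kind of energy nor the level changes: each number is an electronic reaction energy at B3LYP-D3(BJ)/def2-SVP; two reaction energies within 1.0 kcal/mol of each other are too close to call; otherwise the more negative one is named as the lower; right-hand side less left-hand side, taken between the separate, relaxed molecules of the two sides: that is either member's reaction energy. The hydrogen member has a reaction energy of -64.4 kcal/mol in the gas phase, the trifluoromethyl member one of -67.6 kcal/mol; the trifluoromethyl member's reaction energy is the lower of the two, by 3.2 kcal/mol. For the reaction energy in a conductor-like polarizable continuum model of acetonitrile the calculation returns -59.6 kcal/mol for the hydrogen member and -65.9 kcal/mol for the trifluoromethyl member; the trifluoromethyl member's reaction energy is the lower of the two, by 6.3 kcal/mol. The trifluoromethyl member's reaction energy less the hydrogen member's equals the energy of an exchange on paper, in which the trifluoromethyl member's reaction runs forwards and the hydrogen member's backwards. The step from the gas phase to the conductor-like model of acetonitrile changes the reaction energy of the hydrogen member by +4.8 kcal/mol and that of the trifluoromethyl member by +1.7 kcal/mol; with its sign, the difference is -3.2 kcal/mol before and -6.3 kcal/mol after the change, 3.1 kcal/mol apart. Within the class (40 counted pairs from 30 reactions), a pair's difference changes by a median of 1.5 kcal/mol, against 4.6 kcal/mol for a reaction energy alone, both as sizes; in eight pairs out of ten the change is 3.1 kcal/mol or less; for the 32 pairs that can be ranked in the gas phase, the ranking in the conductor-like model of acetonitrile is the same in 29, reversed in none and too close to call in 3; this pair was itself counted for the class. On a further pair from this class, take the difference as it stands in the gas phase and use that value in the conductor-like model of acetonitrile: eight pairs out of ten stay within 3.1 kcal/mol; of the 32 ranked pairs the ranking survives in 29; single reaction energies are shifted at least twice as much, 4.6 kcal/mol against 1.5 kcal/mol in the median; agreement between the two settings is counted; the accuracy of the continuum model is a separate matter. Carried over unchanged, this pair's difference would be off by 3.1 kcal/mol, within the 3.1 kcal/mol allowed; the ranking is the same both times: the trifluoromethyl member lies lower in the gas phase and in the conductor-like model of acetonitrile.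

How often such an estimate holds was counted on some computed cases of the class; for further cases it may hold less often.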